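The reaction as drawn is `C[C:5](C)=[C:9](N)[C:8](=[O:1])[OH:2]>>C[C:5](C)([OH:2])[C:9](N)=[C:8]=[O:1]`, with two methyl groups on C5, an amino group on C9, and the carbonyl oxygen O1 and the hydroxyl oxygen O2 on C8. A class here gathers steps in which the same bonds change; in this step a carbon-oxygen bond forms, a carbon-oxygen bond breaks, a carbon-carbon single bond becomes a double bond and a carbon-carbon double bond becomes a single bond; its fellow members are steps that start from one molecule, from two public data sets, recomputed here. The sorting looks at the changing bonds and at which of them share an atom, at nothing beyond in the molecule; the members hold up to 10 non-hydrogen atoms.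

The reactant `C[C:5](C)=[C:9](N)[C:8](=[O:1])[OH:2]` is a carboxylic acid with C8 as its acid carbon, and that carbon is attached to C9 of a tetrasubstituted alkene. The double bond joins C9 to C5, and neither alkene carbon carries a hydrogen. Along the chain of atoms, O2 lies three bonds from C5, through C8 and C9. The oxygen O2 exchanges one carbon partner for another: the C8-O2 bond breaks and the C5-O2 bond forms. In the same step C9-C5 drops to a single bond and C8-C9 rises to a double bond. At the saddle point four of the five labelled atoms form a ring, and the fifth lies outside it. The product `C[C:5](C)([OH:2])[C:9](N)=[C:8]=[O:1]`, an isomer of the reactant, is a ketene: C8 stands between its double bonds to C9 and O1, and the new hydroxyl group on C5 makes that carbon a tertiary alcohol centre beside the amino-bearing C9.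

Barriers from the minimum at the reactant end of the path, in electronic energy, in the gas phase, on geometries optimised at B3LYP-D3(BJ)/def2-SVP. The barrier of this step: 72.6 kcal/mol at M06-2X/def2-TZVP; 68.7 kcal/mol at ωB97M-V/def2-TZVP; the move, -3.9 kcal/mol. Among the 302 steps of its class computed alike the median move is -3.6 kcal/mol; between -4.7 kcal/mol and -2.9 kcal/mol lie eight of ten: this step lies inside that span. Add the class's median to a barrier at M06-2X/def2-TZVP: in eight of ten or more of these steps the sum lay within 1.1 kcal/mol of the barrier at ωB97M-V/def2-TZVP; on a next step of the class allow for as much. For this step the sum of 72.6 kcal/mol and the median is 69.0 kcal/mol; the barrier at ωB97M-V/def2-TZVP is 68.7 kcal/mol, 0.3 kcal/mol away, within the allowance; without the median the distance is 3.9 kcal/mol. This step is itself among the 302 steps counted.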